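`CC(C)(C)[N+:6](=[CH2:9])[O-:2].N#C[C:8]#[C:7]C#N>>CC(C)(C)[N:6]1[CH2:9][C:8](C#N)=[C:7](C#N)[O:2]1`

`COC(=O)C[N+:6](=[CH2:9])[O-:2].N#C[C:8]#[C:7]C#N>>COC(=O)C[N:6]1[CH2:9][C:8](C#N)=[C:7](C#N)[O:2]1`

Taken from left to right as drawn, each of the two reactions is a 1,3-dipolar cycloaddition of a nitrone to an alkyne.

The single change between the two structures is the group on N6: a tert-butyl group in the tert-butyl member, a (methoxycarbonyl)methyl group in the (methoxycarbonyl)methyl member. The left-hand side of each reaction holds two molecules. One is the nitrone, in which N6 bears a formal positive charge and is joined to the methylene carbon C9 by a double bond and to O2, with its formal negative charge, by a single bond. The other is the alkyne, with C8 and C7 joined by a triple bond and a cyano group on each of them. The right-hand side holds one molecule, a neutral five-membered ring of N6, C9, C8, C7 and O2. For both members, two bonds form: C9-C8 and O2-C7. C9-N6 drops to a single bond. C8-C7, triple on the left-hand side, is a double bond on the right-hand side, and both formal charges are gone. On each side the changed group sits directly on N6, an atom whose bonds change. In the (methoxycarbonyl)methyl member a methylene carbon links N6 to the ester group.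

Right-hand side less left-hand side, taken between the separate, relaxed molecules of the two sides: that is either member's reaction energy; neither kind of energy has structures of its own: structures and harmonic frequencies are those of B3LYP-D3(BJ)/def2-SVP; which member has the lower, that is the more negative, reaction energy is said only for differences above 1.0 kcal/mol; the reaction energies compared come from the single level B3LYP-D3(BJ)/def2-SVP, for the gas phase; zero-point correction means adding, for each molecule, the energy that its harmonic vibrations keep at absolute zero.

Taken in electronic energy, the reaction energy is -48.0 kcal/mol in the tert-butyl member's case and -52.0 kcal/mol in the (methoxycarbonyl)methyl member's; the two differ by 4.0 kcal/mol, with the (methoxycarbonyl)methyl member the lower.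

In the zero-point-corrected energy the tert-butyl member shows a reaction energy of -44.9 kcal/mol, the (methoxycarbonyl)methyl member one of -48.7 kcal/mol: the (methoxycarbonyl)methyl member is lower in reaction energy by 3.8 kcal/mol.

The difference, the (methoxycarbonyl)methyl member's reaction energy less the tert-butyl member's, is itself a reaction energy: that of a formal exchange, the (methoxycarbonyl)methyl member's reaction run forwards and the tert-butyl member's run backwards.

On going from electronic energy to the zero-point-corrected energy the reaction energy of the tert-butyl member shifts by +3.1 kcal/mol, the one of the (methoxycarbonyl)methyl member by +3.3 kcal/mol; with its sign, the difference is -4.0 kcal/mol before and -3.8 kcal/mol after the change, 0.2 kcal/mol apart.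

For 482 counted pairs from 461 reactions of the class, this change of the kind of energy shifts a reaction energy by 3.9 kcal/mol and the difference within a pair by 0.2 kcal/mol, median sizes; in eight pairs out of ten the difference changes by at most 0.4 kcal/mol; 315 pairs can be ranked in electronic energy, and in the zero-point-corrected energy the ranking is unchanged in 305, reversed in none and lost, as too close, in 10; this pair is one of the pairs counted for the class.

Looking ahead to the next pair of this class, take the difference in the zero-point-corrected energy to be its value in electronic energy: within 0.4 kcal/mol of that value eight times out of ten; of the 315 ranked pairs the ranking survives in 305; single reaction energies are shifted at least twice as much, 3.9 kcal/mol against 0.2 kcal/mol in the median; the 0.4 kcal/mol reflects how the differences scatter, not how accurate the harmonic treatment is.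

Held against that rule, this pair's difference changes by 0.2 kcal/mol, within the rule's 0.4 kcal/mol; the (methoxycarbonyl)methyl member stays the lower member, in electronic energy and in the zero-point-corrected energy.

How often such an estimate holds was counted on some computed cases of the class; for further cases it may hold less often.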